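Start with the drawn structures. In both reactions acetaldehyde, `CC=O`, meets a second carbonyl compound, and the two carbon-oxygen double bonds join into a ring of four atoms. For the amino member the whole change is `C[CH:7]=[O:9].C[C:8](N)=[O:2]>>C[C@@H:7]1[O:9][C@@:8](C)(N)[O:2]1`. For the hydroxy member it is `C[C:8](O)=[O:2].C[CH:7]=[O:9]>>C[CH:7]1[O:9][C:8](C)(O)[O:2]1`. Two new bonds are needed. C8-O9 forms between the carbonyl carbon of the varied partner and the aldehyde oxygen. O2-C7 forms between the carbonyl oxygen of the varied partner and the aldehyde carbon. C7 carries a methyl group and a hydrogen in both cases. C8 carries a methyl group and the group that is changed, amino in `C[C:8](N)=[O:2]` and hydroxy in `C[C:8](=[O:2])O`. The change sits directly on an atom that takes up a new bond, and one atom away from O2.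

From the structures alone, the forecaster reasoned that O2 would reach C7 while C8 takes on positive charge, and that O9 would close onto C8 afterwards. It reasoned that the barrier should depend on how well the group on C8 supports that charge and on how readily O2 attacks. The forecaster argued that nitrogen would give up its lone pair more readily than the hydroxy oxygen. The amide oxygen was expected to carry more negative charge, and C8 was expected to be better stabilised by nitrogen. The forecaster thought that the acid would give up less of its own delocalisation, but it judged that the donor strength of the group should count for more. The amino member was expected to have the easier climb, by a moderate margin.

Now to the energies: what follows is electronic energy at ωB97M-V/def2-TZVP on geometries from B3LYP-D3(BJ)/def2-SVP in the gas phase wherever nothing else is named, with each barrier counted from the complex of the two partners. On the order of the two barriers, the blind forecast that the amino member would have the lower barrier holds: the barrier in electronic energy above the complex of the two partners at ωB97M-V/def2-TZVP//B3LYP-D3(BJ)/def2-SVP in the gas phase for the hydroxy member, 45.4 kcal/mol, is higher than that for the amino member, 41.5 kcal/mol. The calculation gives the step from one member to the other directly: the barrier in electronic energy above the complex of the two partners at ωB97M-V/def2-TZVP//B3LYP-D3(BJ)/def2-SVP in the gas phase of the hydroxy member lies 3.9 kcal/mol above that of the amino member. On the size of that gap, the blind forecast of 4.0 kcal/mol for the gap by which the amino member would lie below the other, both barriers taken in electronic energy above the complex of the two partners at ωB97M-V/def2-TZVP//B3LYP-D3(BJ)/def2-SVP in the gas phase, came out 0.1 kcal/mol too large, which counts as a hit.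

Next come the two transition states, bond by bond; by bond order is meant the Wiberg bond order in the IAO basis, at B3LYP-D3(BJ)/def2-SVP. The bond made by O2 is the one to ask about at once, and the calculation finds that the share of its change in bond order that O2-C7 has made at the transition state of the amino member, 62%, is larger than that at the transition state of the hydroxy member, 52%. Within the amino member, at the transition state of the amino member, C8-O9 is less advanced than O2-C7. For the bond at C8 itself and for the average of the two new bonds, the two members are about the same in the mean share of their change in bond order that the two forming bonds have made and the share of its change in bond order that C8-O9 has made, all at the transition state. On how evenly the bonds change, the synchronicity at the transition state of the amino member, 0.60, is smaller than that at the transition state of the hydroxy member, 0.74. As for the place of the saddle point along the path, the transition state is central in both members. Where the step ends is the remaining question, and the calculation finds that the reaction energy in electronic energy between the minima at the two ends of the path at ωB97M-V/def2-TZVP//B3LYP-D3(BJ)/def2-SVP in the gas phase for the hydroxy member, 13.6 kcal/mol, is lower than that for the amino member, 16.4 kcal/mol.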